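Look at the drawn structures with me: `O=C(N1[C@@H](CC[C@@H](Oc2cc([C:9]#[CH:6])ccn2)C1)C)c1ccccc1-n1nccn1.[N:1](Cc1ccc(F)cc1)=[N+:7]=[N-:4]>>c1nn(-c2ccccc2C(N2[C@H](C)CC[C@@H](Oc3nccc(-[c:9]4[cH:6][n:1]([n:7][n:4]4)Cc4ccc(cc4)F)c3)C2)=O)nc1`. In the substrate the pyridine ring carries the terminal alkyne C6-C9, with C9 on the ring and C6 bearing hydrogen. In the fluorobenzyl azide the nitrogen chain N1, N7, N4 hangs from the benzylic carbon through N1. Now read the product. C6-N1 forms, C9-N4 forms, and a triazole ring stands where you saw the alkyne and the azide. That ring carries the fluorobenzyl group on N1 and the pyridine ring on C9. As drawn, the step is a cycloaddition of an azide to a terminal alkyne that gives the 1,4-triazole.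

What can you reason out from drawings? The forecaster had the structures, the changing bonds, the method and the questions, but no number. The forecaster reasoned that the azide must bend from its near-linear shape and that the alkyne must bend at both carbons. The forecaster thought that this distortion cost should make the reaction slow despite its large energy release. It reasoned that the pyridine ring on C9 should lower the acceptor orbital of the alkyne and reduce the barrier slightly. The forecaster argued that attraction between the two aromatic partners should take some energy off the barrier. It assumed that no entropy penalty should appear for an electronic energy counted from separated molecules.

And the two forming bonds? The forecaster reasoned that C6-N1 should be the shorter one because the terminal carbon C6 meets the nucleophilic substituted nitrogen N1. The forecaster expected C9-N4 to be the longer one because the pyridine ring on C9 could stabilise developing charge.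

Now turn to the calculation. Energies and structures were taken from OrbMol v2, which is a neural network potential. The potential approximates ωB97M-V/def2-TZVPD. A small network taught on similar steps at the potential's target DFT level corrected geometries and energies alike. Numbers mean gas-phase electronic energy, counted from the separated molecules. The overall balance of the step comes to a -78.7 kcal/mol reaction energy, between the isolated, relaxed molecules of both sides.

How high is the climb? The calculation arrives at a barrier that comes to 16.2 kcal/mol. The blind guess of 16.0 kcal/mol for the barrier ended up 0.2 kcal/mol too low. A single starting conformer underlies the barrier.

Next, the bonds. The charges and the Wiberg bond orders stem from GFN2-xTB. How far have they changed at the transition state? The forming pair shows C6-N1 with a bond order of 0.28 at the transition state and C9-N4 with a bond order of 0.23. Among the bonds of the alkyne and the azide you find C6-C9 with a bond order of 2.53, N1-N7 with a bond order of 1.45 and N7-N4 with a bond order of 2.13.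

And the lengths? The optimised product has C6-N1 measuring 1.35 Å in the path's last minimum and C9-N4 measuring 1.36 Å at the product end of the path. Turn to the saddle point, and you read C6-N1 measuring 2.09 Å at the transition state. The forecast of 2.12 Å for C6-N1 proved 0.03 Å too long. Its partner across the forming ring shows C9-N4 measuring 2.22 Å at the saddle. The guess of 2.25 Å for C9-N4 ended up 0.03 Å too long.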